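Take the bonds first, by their labels, in `CO[C:3]1=[N:8][C@H:1](COC(C)=O)[CH2:7]1>>CO[C:3](/[N:8]=[CH:1]\COC(C)=O)=[CH2:7]`. C7-C1 breaks. C7-C3 rises to a double bond, N8-C1 rises to a double bond, and C3-N8 drops to a single bond. What does that do to the skeleton? The reactant is a four-membered ring with one nitrogen in it, and the product is an open chain. Follow the substituents through. C3 carries the methoxy group on both sides of the arrow. C1 carries the side chain with the ester group on both sides too. C7 is a ring methylene in the reactant and a methylene end in the product. Read along the product and you find C7, C3, N8 and C1 in a row, with a double bond at each end of that row.

As drawn, from left to right, this step is a four-electron ring opening of a 1-azetine.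

Now, how high is the barrier of this step? And when somebody quotes "the barrier", what exactly are you being told: counted from where, at which level, in which medium? One saddle point can carry several numbers, all of them correct, so we fix a convention before we quote any. The level is ωB97M-V/def2-TZVP//B3LYP-D3(BJ)/def2-SVP in the gas phase and the energies are given in electronic energy, unless something else is named; a barrier is counted from the reactant at its lowest located minimum. The saddle point of this step lies at a 43.3 kcal/mol barrier in electronic energy above the reactant at its lowest located minimum at ωB97M-V/def2-TZVP//B3LYP-D3(BJ)/def2-SVP in the gas phase.

From where else can you count? The path through this saddle point has a minimum at its reactant end, and that minimum is a starting point of its own. Counted from there, the saddle point has a 42.7 kcal/mol barrier in electronic energy above the minimum at the reactant end of the path at ωB97M-V/def2-TZVP//B3LYP-D3(BJ)/def2-SVP in the gas phase.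

What about the level? Keep the geometries as they are and change only the method that supplies the energy. The barrier in electronic energy above the reactant at its lowest located minimum in the gas phase, always with the saddle point and the minima on both sides as optimised at B3LYP-D3(BJ)/def2-SVP, comes to 38.0 kcal/mol at B3LYP-D3(BJ)/def2-SVP, 42.3 kcal/mol at B3LYP/6-31G(d), 38.9 kcal/mol at B3LYP-D3(BJ)/6-31G(d), 43.2 kcal/mol at M06-2X/def2-TZVP and 43.3 kcal/mol at ωB97M-V/def2-TZVP.

Now take one reference, the level at which the geometries were optimised, and compare the others with it. Going from B3LYP-D3(BJ)/def2-SVP to B3LYP/6-31G(d)//B3LYP-D3(BJ)/def2-SVP, in electronic energy in the gas phase, raises the barrier, counted from the reactant at its lowest located minimum, by 4.3 kcal/mol. In the next comparison, going from B3LYP-D3(BJ)/def2-SVP to B3LYP-D3(BJ)/6-31G(d)//B3LYP-D3(BJ)/def2-SVP, in electronic energy in the gas phase, moves the barrier, counted from the reactant at its lowest located minimum, by 0.9 kcal/mol, which counts as about the same. Then, for the third, going from B3LYP-D3(BJ)/def2-SVP to M06-2X/def2-TZVP//B3LYP-D3(BJ)/def2-SVP, in electronic energy in the gas phase, raises the barrier, counted from the reactant at its lowest located minimum, by 5.2 kcal/mol.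

And the medium? You have two solvents here, each in two continuum models, which makes four comparisons. To begin, going from the gas phase to a conductor-like polarizable continuum model of acetonitrile at B3LYP-D3(BJ)/def2-SVP, in electronic energy, moves the barrier, counted from the reactant at its lowest located minimum, by 0.1 kcal/mol, which counts as about the same. With the second model of that solvent, going from the gas phase to the SMD (solvation model based on density) continuum model of acetonitrile at B3LYP-D3(BJ)/def2-SVP, in electronic energy, moves the barrier, counted from the reactant at its lowest located minimum, by 0.7 kcal/mol, which counts as about the same. Now the other solvent: going from the gas phase to a conductor-like polarizable continuum model of toluene at B3LYP-D3(BJ)/def2-SVP, in electronic energy, moves the barrier, counted from the reactant at its lowest located minimum, by 0.1 kcal/mol, which counts as about the same. Finally, going from the gas phase to the SMD (solvation model based on density) continuum model of toluene at B3LYP-D3(BJ)/def2-SVP, in electronic energy, moves the barrier, counted from the reactant at its lowest located minimum, by 0.8 kcal/mol, which counts as about the same.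

Where does the step lead, then? The step has a 5.9 kcal/mol reaction energy in electronic energy between the minima at the two ends of the path at B3LYP-D3(BJ)/def2-SVP in the gas phase. The path ends with an 11.5 kcal/mol reaction energy in electronic energy between the minima at the two ends of the path at ωB97M-V/def2-TZVP//B3LYP-D3(BJ)/def2-SVP in the gas phase.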